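Let us start with what is drawn. The reactant is `CC(N)(N)C1(C)N=N1`, with labels `C[C:1]1([C:3](C)(N)[NH2:5])[N:2]=[N:9]1`. C1 belongs to a three-membered ring with N2 and N9, and the two nitrogens are drawn with a double bond between them. C1 also carries a methyl group and is joined to C3. C3 bears a methyl group and two amino groups; one of these is N5, and H5 is one of its hydrogens. On the product side we have two molecules, `C[C:1]1=[N:9][NH:2]1` and `[H]/[N:5]=[C:3](/C)N`. Reading across, C1-C3 breaks, N5-H5 breaks and N2-H5 forms. In the drawings C3-N5 rises to a double bond, C1-N9 rises to a double bond, and N2-N9 drops to a single bond. So a hydrogen travels from the amine side to a ring nitrogen, and the molecule comes apart into a ring piece and an open piece.

What would one expect from the structures alone? The forecaster reasoned that the two amino groups on C3 should steady positive character there as the carbon-carbon bond stretches, while negative character would collect on the ring fragment. It thought that moving the hydrogen at the outset would ask a neutral amine to give a proton to a ring nitrogen of low basicity. The forecaster therefore expected the scission to come ahead of the hydrogen transfer, and it pictured one transition state with two recognizable stages along the path. The forecaster judged the ring product to be an unhappy one, so the transition state should be displaced toward the products. To the forecaster the cyclic arrangement for the hydrogen shift was tight, and the cost of the step should reflect that together with the poor ring product.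

Now we walk the path. Two conventions before any number goes on the board: energies are given in electronic energy at B3LYP-D3(BJ)/def2-SVP in the gas phase, unless something else is named, and a barrier is counted from the minimum at the reactant end of the path. Also, charges are IAO charges and bond orders are Wiberg bond orders in the IAO basis.

We stop on the way up and look at the three bonds that are made or broken, with H5 between its two nitrogens and C3 beside C1. In the calculation, 25% into the stretch of the path in which the bonds change, the electronic energy at B3LYP-D3(BJ)/def2-SVP in the gas phase stands at 30.8 kcal/mol above the minimum at the reactant end of the path; N2-H5 is 1.69 Å long (bond order 0.09), N5-H5 is 1.01 Å long (0.82), C1-C3 is 1.99 Å long (0.69).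

Where is the top? For the saddle point we write a 54.0 kcal/mol barrier in electronic energy above the minimum at the reactant end of the path at B3LYP-D3(BJ)/def2-SVP in the gas phase. Right beside it, on the same geometry, stands a 64.5 kcal/mol barrier in electronic energy above the minimum at the reactant end of the path at ωB97M-V/def2-TZVP//B3LYP-D3(BJ)/def2-SVP in the gas phase. On the height of the step, the blind forecast of 38.0 kcal/mol for the barrier in electronic energy above the minimum at the reactant end of the path at B3LYP-D3(BJ)/def2-SVP in the gas phase came out 16.0 kcal/mol too low.

What about the location of that top along the way? The blind forecast that the transition state would be late holds: judged by how far the bond changes have come, the transition state is late.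

Next we ask about the sequence of scission and hydrogen transfer. Here the computed path has its own answer: the forecast that C1-C3 would change before N2-H5 along the path has the numbers leaning for it: the bond orders on the way up put C1-C3 ahead, though the lead is not large enough on every measure for a firm call. As to how the path is divided, the forecast that the path would run in two stages does not hold: the path runs in one stage.

Last, we go over the top and stop once on the product side. What to look at there is where H5 now sits, and the distance between the two carbons that were joined in the drawing of the reactant. For this stop the optimised path has the following: 76% into the stretch of the path in which the bonds change, the electronic energy at B3LYP-D3(BJ)/def2-SVP in the gas phase stands at 39.6 kcal/mol above the minimum at the reactant end of the path; N2-H5 is 1.05 Å long (bond order 0.79), N5-H5 is 1.64 Å long (0.13), C1-C3 is 2.43 Å long (0.07).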